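Take the bonds that have to be made and broken in `N#Cc1cccc([CH2:8][OH:7])c1.C[C:5](C(F)(F)F)=[O:1]>>N#Cc1cccc([CH:8]=[O:7])c1.C[C@H:5](C(F)(F)F)[OH:1]`. H8-C5 and H7-O1 are new bonds, while H8-C8 and O7-H7 are lost. C8-O7 rises to a double bond, and C5-O1 drops to a single bond. As drawn, from left to right, this step is an uncatalysed transfer of two hydrogens from an alcohol to a carbonyl group.

What has to be known before a barrier for this step means anything? The level, to begin with. The saddle point and the minima on both sides were optimised at B3LYP-D3(BJ)/def2-SVP in gas phase, and every other level taken up below is a single point on those structures. So the questions are plain. How high is the saddle point? How far does that number differ from one level to the next? And what does the reaction energy come to at each level?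

Unless something else is named, an energy here is an electronic energy at B3LYP-D3(BJ)/def2-SVP in the gas phase, and a barrier is counted from the separated molecules. For the geometry's own level, the calculation finds a barrier in electronic energy above the separated molecules at B3LYP-D3(BJ)/def2-SVP in the gas phase that comes to 15.1 kcal/mol. Between the two sides it places a reaction energy in electronic energy between the separate, relaxed molecules of the two sides at B3LYP-D3(BJ)/def2-SVP in the gas phase that comes to -7.9 kcal/mol.

A sceptic does not stop at one level. The structures stay as they are, and a first single point on them yields a barrier in electronic energy above the separated molecules at B3LYP/6-31G(d)//B3LYP-D3(BJ)/def2-SVP in the gas phase that comes to 24.2 kcal/mol. For the two sides, the computed companion is a reaction energy in electronic energy between the separate, relaxed molecules of the two sides at B3LYP/6-31G(d)//B3LYP-D3(BJ)/def2-SVP in the gas phase that comes to -7.8 kcal/mol. How large is the shift in the barrier? In electronic energy in the gas phase, the change from B3LYP-D3(BJ)/def2-SVP to B3LYP/6-31G(d)//B3LYP-D3(BJ)/def2-SVP raises the barrier, counted from the separated molecules, by 9.1 kcal/mol.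

Now another functional, with another basis set: what does M06-2X/6-311+G(d,p) make of this saddle point? Its single point comes out as a barrier in electronic energy above the separated molecules at M06-2X/6-311+G(d,p)//B3LYP-D3(BJ)/def2-SVP in the gas phase that comes to 23.6 kcal/mol. The two sides stand at a reaction energy in electronic energy between the separate, relaxed molecules of the two sides at M06-2X/6-311+G(d,p)//B3LYP-D3(BJ)/def2-SVP in the gas phase that comes to -7.8 kcal/mol. And the shift? In electronic energy in the gas phase, the change from B3LYP-D3(BJ)/def2-SVP to M06-2X/6-311+G(d,p)//B3LYP-D3(BJ)/def2-SVP raises the barrier, counted from the separated molecules, by 8.6 kcal/mol.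

Next the basis set stays and the functional changes. With ωB97X-D/6-311+G(d,p), the calculation arrives at a barrier in electronic energy above the separated molecules at ωB97X-D/6-311+G(d,p)//B3LYP-D3(BJ)/def2-SVP in the gas phase that comes to 23.6 kcal/mol. Beside it stands a reaction energy in electronic energy between the separate, relaxed molecules of the two sides at ωB97X-D/6-311+G(d,p)//B3LYP-D3(BJ)/def2-SVP in the gas phase that comes to -7.1 kcal/mol. What is the shift this time? In electronic energy in the gas phase, the change from B3LYP-D3(BJ)/def2-SVP to ωB97X-D/6-311+G(d,p)//B3LYP-D3(BJ)/def2-SVP raises the barrier, counted from the separated molecules, by 8.5 kcal/mol.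

One test remains: the functional stays and the basis set changes. Taken to ωB97X-D/def2-TZVP, the saddle point shows a barrier in electronic energy above the separated molecules at ωB97X-D/def2-TZVP//B3LYP-D3(BJ)/def2-SVP in the gas phase that comes to 23.9 kcal/mol. The two sides are then separated by a reaction energy in electronic energy between the separate, relaxed molecules of the two sides at ωB97X-D/def2-TZVP//B3LYP-D3(BJ)/def2-SVP in the gas phase that comes to -6.7 kcal/mol. What is left to ask is the shift for this last level. In electronic energy in the gas phase, the change from B3LYP-D3(BJ)/def2-SVP to ωB97X-D/def2-TZVP//B3LYP-D3(BJ)/def2-SVP raises the barrier, counted from the separated molecules, by 8.9 kcal/mol.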